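Notes to self on the amino shift in the ketene. `C[C:8](CO)([CH:4]=[C:9]=[O:3])[NH2:5]>>C/[C:8](CO)=[CH:4]\[C:9](=[O:3])[NH2:5]`

Which of the labelled atoms around the ketene group is more negative at the transition state than at the reactant end of the path?

Reactant `C[C:8](CO)([CH:4]=[C:9]=[O:3])[NH2:5]`: a quaternary carbon C8 carries a methyl group, a hydroxymethyl group, the amino nitrogen N5 and the ketene chain that starts at C4. Product `C/[C:8](CO)=[CH:4]\[C:9](=[O:3])[NH2:5]`: an unsaturated primary amide. As drawn, C9-N5 forms and C8-N5 breaks, so the amino group leaves C8 and ends up on the ketene carbon C9. At the transition state N5, C8, C4 and C9 make a four-membered ring, and O3 stays outside that ring.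

Bond by bond, the Wiberg order (IAO basis, at B3LYP-D3(BJ)/def2-SVP) at the reactant end of the path, then at the transition state, then at the product end: C9-N5 0.02, 0.87, 1.19; C8-N5 1.00, 0.46, 0.02; C9-C4 1.69, 1.30, 1.00; C9-O3 2.06, 1.70, 1.71; C8-C4 0.95, 1.25, 1.83.

Both bonds to N5 sit in the ring, one to the quaternary carbon C8 and one to the central ketene carbon C9. In the calculation, of the bonds that form or break, C9-N5, which forms, has come furthest at the transition state, 73% of its change in bond order, and C8-N5, which breaks, least, 55%. The motion at the saddle point involves the same two bonds to nitrogen: the transition state has a single imaginary frequency of 546i cm-1; of the stretching of the two forming and breaking bonds in that mode C8-N5 makes up the largest share, 93%.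

In e, and in the order reactant end of the path, transition state, product end, the labelled atoms bear these IAO charges, at B3LYP-D3(BJ)/def2-SVP: C9 0.44, 0.38, 0.43; C4 -0.40, -0.41, -0.22; C8 0.16, 0.20, 0.02; N5 -0.56, -0.44, -0.49; O3 -0.27, -0.47, -0.48.

O3 is the terminal oxygen of the ketene, bonded only to C9, and it becomes the carbonyl oxygen of the amide. For the question at the top, among the labelled atoms O3 has become more negative by 0.20 e on the way to the transition state, more than any other. On the drawing O3 is no end of C9-N5; it sits next to that bond, attached to its carbon end C9.

N5 is the amino nitrogen, with two hydrogens on it in both drawings. On the other side of the ledger, among the labelled atoms N5 has become more positive by 0.12 e on the way to the transition state, more than any other. N5 is an end of both C9-N5 and C8-N5, the shared atom of the two bonds.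

Moving the amino group from C8 to C9 through this ring has a barrier of 39.3 kcal/mol in electronic energy above the minimum at the reactant end of the path at ωB97M-V/def2-TZVP//B3LYP-D3(BJ)/def2-SVP in the gas phase.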